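Which bonds have to be made and broken in `Cl[C:2]1=[CH:6]C[CH:8]=[CH:5]1.c1coc([C:7](c2ccco2)=[S:4])c1>>Cl[C:2]1=[CH:5][C@H:8]2C[C@@H:6]1[C:7](c1ccco1)(c1ccco1)[S:4]2`? Reading the two sides, two bonds form: C6-C7 joins one end of the diene to the thiocarbonyl carbon, and C8-S4 joins the other end of the diene to sulfur. C7-S4 drops to a single bond. C6-C2 and C5-C8 drop to single bonds, and C2-C5 rises to a double bond. The chlorine on C2 and the two furan rings on C7 stay in place on the drawing. In the product C6 and C8 are linked three ways: through the methylene group, through C2 and C5, and through C7 and S4. The step drawn here, read from left to right, is a hetero-Diels-Alder reaction of a diene with a thiocarbonyl compound.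

Before any height is quoted, what has to be known is where the structures come from. The saddle point and the minima on both sides were optimised at B3LYP-D3(BJ)/def2-SVP in gas phase, and every other level is a single point on those structures. Two things are open. How high is the barrier at each level? How far does that number differ from the geometry's own level to each of the others? Energies are given in electronic energy at B3LYP-D3(BJ)/def2-SVP in the gas phase and a barrier is counted from the separated molecules, unless something else is named.

The size and sign of each shift have to be known at the outset. The levels come one functional name after another, and within a name one basis set after another. What is the shift for the first level in that series? In the calculation, from B3LYP-D3(BJ)/def2-SVP to B3LYP/6-31G(d)//B3LYP-D3(BJ)/def2-SVP the barrier, counted from the separated molecules, rises by 16.8 kcal/mol; both barriers are in electronic energy in the gas phase. And for the next name in the series? On these structures, from B3LYP-D3(BJ)/def2-SVP to M06-2X/def2-TZVP//B3LYP-D3(BJ)/def2-SVP the barrier, counted from the separated molecules, rises by 5.2 kcal/mol; both barriers are in electronic energy in the gas phase. The third name comes with two basis sets, and each has to be asked about. With the first of them, on the same geometries, from B3LYP-D3(BJ)/def2-SVP to ωB97X-D/def2-SVP//B3LYP-D3(BJ)/def2-SVP the barrier, counted from the separated molecules, rises by 4.5 kcal/mol; both barriers are in electronic energy in the gas phase. With the second, the calculation has it that from B3LYP-D3(BJ)/def2-SVP to ωB97X-D/def2-TZVP//B3LYP-D3(BJ)/def2-SVP the barrier, counted from the separated molecules, rises by 8.5 kcal/mol; both barriers are in electronic energy in the gas phase.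

Those are differences. What are the heights themselves? The series starts from a barrier of 2.7 kcal/mol at B3LYP-D3(BJ)/def2-SVP in the gas phase, in electronic energy, above the separated molecules. The first single point gives a barrier of 19.5 kcal/mol at B3LYP/6-31G(d)//B3LYP-D3(BJ)/def2-SVP in the gas phase, in electronic energy, above the separated molecules. Next stands a barrier of 7.9 kcal/mol at M06-2X/def2-TZVP//B3LYP-D3(BJ)/def2-SVP in the gas phase, in electronic energy, above the separated molecules. The third single point brings a barrier of 7.2 kcal/mol at ωB97X-D/def2-SVP//B3LYP-D3(BJ)/def2-SVP in the gas phase, in electronic energy, above the separated molecules. The last one brings a barrier of 11.2 kcal/mol at ωB97X-D/def2-TZVP//B3LYP-D3(BJ)/def2-SVP in the gas phase, in electronic energy, above the separated molecules.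

The step as a whole has its own number at each level, and the same question applies to it: what separates the two sides? For the structures as optimised, the calculation gives a -18.7 kcal/mol reaction energy at B3LYP-D3(BJ)/def2-SVP in the gas phase, in electronic energy, between the separate, relaxed molecules of the two sides. The first single point returns a -2.7 kcal/mol reaction energy at B3LYP/6-31G(d)//B3LYP-D3(BJ)/def2-SVP in the gas phase, in electronic energy, between the separate, relaxed molecules of the two sides. The next one shows a -20.3 kcal/mol reaction energy at M06-2X/def2-TZVP//B3LYP-D3(BJ)/def2-SVP in the gas phase, in electronic energy, between the separate, relaxed molecules of the two sides. The third brings a -25.1 kcal/mol reaction energy at ωB97X-D/def2-SVP//B3LYP-D3(BJ)/def2-SVP in the gas phase, in electronic energy, between the separate, relaxed molecules of the two sides. The last stands at a -19.5 kcal/mol reaction energy at ωB97X-D/def2-TZVP//B3LYP-D3(BJ)/def2-SVP in the gas phase, in electronic energy, between the separate, relaxed molecules of the two sides.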